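Start with what sits at the reacting carbons of `C[Si](C)(C)O[C:2]1=[CH:3][CH:7]=[CH:6][C@@H:4]1[SiH3:5]>>C[Si](C)(C)O[C:2]1=[CH:4][C@@H:6]([SiH3:5])[CH:7]=[CH:3]1`: C4 carries a silyl group, Si5, with three hydrogens on its silicon, and also one ring hydrogen, and its ring neighbour C2 carries an oxygen attached to a trimethylsilyl group. The step drawn here, read from left to right, is a [1,5]-sigmatropic shift of a silyl group around a cyclopentadiene ring.

The reactant is a five-membered ring of carbon atoms with two double bonds. C4 is its one saturated ring carbon and a stereocentre, joined to C2 and C6 in the ring. The double bonds are C3-C2 and C6-C7, and the single bond C7-C3 links them, so the diene runs C2, C3, C7, C6 and both of its ends are attached to C4. The oxygen therefore stands on an end carbon of the diene. C3, C7 and C6 each carry one hydrogen. The second silicon atom is attached to the ring through oxygen alone, and the oxygen and its trimethylsilyl group stay on C2 on both sides of the arrow.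

Si5-C4 breaks and Si5-C6 forms, so Si5 ends up on C6, the other ring neighbour of C4. In the same step, C4-C2 rises to a double bond and C7-C3 rises to a double bond, while C3-C2 drops to a single bond and C6-C7 drops to a single bond.

The product is again a five-membered carbon ring with two double bonds. Its saturated ring carbon and stereocentre is now C6, bearing Si5 and one hydrogen, and its new diene runs C4, C2, C3, C7, with the oxygen on the inner carbon C2.

Barriers from the reactant at its lowest located minimum, in electronic energy, in the gas phase, on geometries optimised at B3LYP-D3(BJ)/def2-SVP. This step's barrier reads 13.7 kcal/mol at M06-2X/def2-TZVP and 14.5 kcal/mol at ωB97M-V/def2-TZVP, a move by +0.8 kcal/mol. Of its class 212 steps are computed alike: for them that move has a median of +1.0 kcal/mol, and eight of ten lie between +0.7 kcal/mol and +1.1 kcal/mol: this step lies inside that span. What to allow for on a next step of this class computed alike: 0.3 kcal/mol around the barrier at M06-2X/def2-TZVP with the class's median added, as in eight of ten or more of these steps. Held against this step: the sum, 14.7 kcal/mol, lies 0.2 kcal/mol from the barrier at ωB97M-V/def2-TZVP, 14.5 kcal/mol: inside the allowance.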